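`Br[C:1]#[CH:8].Cl[B:3](Cl)[Cl:4]`

Bromine sits on C1 of the alkyne and hydrogen on C8, while the boron atom B3 of the second molecule carries three chlorines, among them Cl4. The step as drawn is `Br[C:1]#[CH:8].Cl[B:3](Cl)[Cl:4]>>Cl[B:3](Cl)/[CH:8]=[C:1](/Br)[Cl:4]`. The step drawn here, read from left to right, is a haloboration of an alkyne, boron and the halogen adding to one side over four centres.

Which molecules stand on each side? On the left are bromoacetylene, `[CH:8]#[C:1]Br`, a terminal alkyne, and boron trichloride, `Cl[B:3](Cl)[Cl:4]`. On the right stands one molecule, `Cl[B:3](Cl)/[CH:8]=[C:1](\[Cl:4])Br`, an alkene with a dichloroboryl group on C8 and two halogens, bromine and Cl4, on C1.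

Which bonds are new and which are gone? Two bonds are new, C8-B3 and C1-Cl4, and one is gone, B3-Cl4. C8-C1 is drawn as a triple bond on the left and as a double bond on the right.

How do the groups lie across that double bond? B3 and Cl4 stand on the same side of it, and the hydrogen on C8 shares the other side with the bromine on C1.

Throughout this class two molecules become one; both reaction energies are taken between the separate, relaxed molecules of the two sides, the reactant side's energy being taken off the product side's; a single level serves throughout, B3LYP-D3(BJ)/def2-SVP in the gas phase, for geometries and harmonic frequencies too; each species counts as an ideal gas at 1 atm, 298.15 K. This step's reaction energy is -26.5 kcal/mol in electronic energy and -14.5 kcal/mol in free energy: a correction of +12.0 kcal/mol. +10.0 kcal/mol is the entropy term by itself: two freely moving molecules have become one, which trades translation and rotation for vibration; the remaining +2.0 kcal/mol of the correction comes from zero-point energy and thermal enthalpy. Over 22,021 computed steps of every class in which two molecules become one (up to 28 non-hydrogen atoms), the corrections have their median at +18.1 kcal/mol; +16.1 kcal/mol to +19.7 kcal/mol holds four in five; where no class is known, add 18.1 kcal/mol to the electronic reaction energy and keep a margin of 2.0 kcal/mol. The margin is too narrow for some kinds of joining, though, whose correction is only about 15 kcal/mol. Narrowed to this class (62 counted steps) the median correction is +13.7 kcal/mol and four in five fall between +12.6 kcal/mol and +14.6 kcal/mol; the step told here stands under that range. To estimate the reaction energy in free energy of a further step of this class, add 13.7 kcal/mol to its electronic reaction energy and allow 1.1 kcal/mol (how far that range reaches from its median); both margins are on the correction between the two kinds of energy, neither on the level's own error. Here the rule by the count of molecules yields -8.4 kcal/mol and the calculation -14.5 kcal/mol: a gap of 6.1 kcal/mol, outside that rule's margin of 2.0 kcal/mol. The class's rule yields -26.5 kcal/mol plus 13.7 kcal/mol, that is -12.8 kcal/mol, and leaves 1.7 kcal/mol to the computed -14.5 kcal/mol: outside the class's margin of 1.1 kcal/mol; the nearer estimate is the class's.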